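What sits at the reacting atoms of this ester, and what stands on each side of the step?

Start with the groups in the drawing: `COC[C@H:4](C)[CH2:8][O:9][C:1](C)=[O:3]>>COC[C:4](C)=[CH2:8].C[C:1](=[O:9])[OH:3]`. C4 is a stereocentre as drawn and carries H4, a methyl group, a methoxymethyl group and C8. C8 is a methylene carbon whose other heavy-atom partner is O9, the ester oxygen. O9 is bonded to C1, the carbonyl carbon of an acetate group, and O3 is the carbonyl oxygen on C1.

The step drawn here, read from left to right, is an ester pyrolysis (syn elimination of an acid from a carboxylic or carbonic ester).

The left side is that one molecule, an acetate ester. The right side holds two molecules. One is an alkene with its double bond between C4 and C8, where C8 is a terminal methylene and C4 bears the methyl and methoxymethyl groups; C4 is no stereocentre here. The other is acetic acid, in which O9 is the carbonyl oxygen on C1 and O3 is the hydroxyl oxygen bearing the former H4. Two bonds break, H4-C4 and C8-O9, and one new bond forms, H4-O3: H4 passes from C4 to O3. C4-C8 rises to a double bond, O9-C1 rises to a double bond, and C1-O3 drops to a single bond. At the transition state the reacting atoms form a ring of six atoms.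

The energies are electronic, in the gas phase; by reaction energy is meant the difference between the separate, relaxed molecules of the two sides; both levels are run on one set of geometries, from B3LYP-D3(BJ)/def2-SVP.

This step's reaction energy is 19.9 kcal/mol at B3LYP-D3(BJ)/def2-SVP and 13.4 kcal/mol at B3LYP-D3(BJ)/def2-TZVP: a shift of -6.5 kcal/mol.

Within the class, over 220 counted steps, shifts run from -6.3 kcal/mol to -4.7 kcal/mol in eight cases of ten, with a median of -5.3 kcal/mol; this step, one of those counted, lies under that span.

For a further step in this class, take 5.3 kcal/mol off the value at B3LYP-D3(BJ)/def2-SVP, and the result estimates that step's reaction energy at B3LYP-D3(BJ)/def2-TZVP, allowing 1.0 kcal/mol (how far that span reaches from its median); the margin is on the shift between the two levels alone, not on how accurate either level is.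

For this step the rule yields 19.9 kcal/mol less 5.3 kcal/mol, that is 14.6 kcal/mol, where B3LYP-D3(BJ)/def2-TZVP gives 13.4 kcal/mol, a gap of 1.2 kcal/mol, outside the margin.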